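Here is the problem as it is set. Take the reaction `[NH:3]=[CH2:5].C#C/[C:8](=[N:9]/[H])[CH2:2]C>>C#C[C:8]#[N:9].C[CH2:2][CH2:5][NH2:3]`, in which an imine hands two groups to methanimine. How high is the barrier, and which of the two new bonds, N3-H9 or C5-C2, is further along at the transition state? The convention for the answer is this: unless something else is named, an energy here is an electronic energy at B3LYP-D3/TZVP in the gas phase, and a barrier is counted from the separate reactants, each as the data set optimised it on its own. The energies are the RGD1 data set's own, at B3LYP-D3/TZVP; the set assigned the saddle point to this reaction with a trained classifier and reports no path followed from it at a DFT level; bond orders and charges are ours, at B3LYP-D3(BJ)/def2-SVP on the data set's geometries.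

Now the solution, and you begin with the drawn structures. In the reactant `[H]/[N:9]=[C:8](/C#C)[CH2:2]C`, C8 carries an ethynyl group, the ethyl group through C2, and a double bond to N9, which bears H9. The partner `[CH2:5]=[NH:3]` is only C5 doubly bonded to N3. Compare this with the products. What has to change? C2-C8 breaks and H9-N9 breaks. C5-C2 forms and N3-H9 forms. In the drawn products C8 and N9 share a triple bond, and C5 and N3 a single one. Count the atoms involved: H9, N9, C8, C2, C5 and N3. They make a ring of six at the saddle point.

What would you expect from the structures alone? A forecaster who saw no number reasoned that the saturated carbon C2 would have to sit bridged between two carbons. It reasoned that an alkyl group should be poor at such bridging compared with hydrogen, so the carbon transfer should dominate the cost and the barrier should be high. The forecaster judged the hydrogen transfer between the two nitrogens to be the easier part. It expected H9 to be substantially moved toward N3 at the saddle point, with H9-N9 stretched. The new C5-C2 contact should still be long, the forecaster thought, since the ethyl carbon would only be beginning to bind.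

How high is the climb? The calculation gives a barrier of 60.2 kcal/mol in electronic energy at B3LYP-D3/TZVP in the gas phase (above the separate reactants, each as the data set optimised it on its own). On the barrier: the blind forecast of 55.0 kcal/mol for the barrier in electronic energy at B3LYP-D3/TZVP in the gas phase (above the separate reactants, each as the data set optimised it on its own) lies 5.2 kcal/mol under the calculated value. For the balance of the two sides the calculation gives a reaction energy in electronic energy at B3LYP-D3/TZVP in the gas phase (between the molecules of the two sides, each as the data set optimised it on its own) that comes to -13.9 kcal/mol. For the way back it gives a reverse barrier of 74.1 kcal/mol in electronic energy at B3LYP-D3/TZVP in the gas phase (above the separate products, each as the data set optimised it on its own).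

Where do the four atoms pairs stand at the saddle point? The calculated geometry has C5-C2 at 2.51 Å and N3-H9 at 1.06 Å and C2-C8 at 2.05 Å and H9-N9 at 1.67 Å at the transition state. On the carbon-carbon contact: the forecast of 2.20 Å for C5-C2 is 0.31 Å shorter than the calculated value. On the breaking bond to hydrogen: the forecast of 1.30 Å for H9-N9 is 0.37 Å shorter than the calculated value.

Distances alone do not tell you how far a bond has changed, and you need a common scale. One word on that scale: bond orders are Wiberg bond orders in the IAO basis and charges are IAO charges, at B3LYP-D3(BJ)/def2-SVP on the data set's geometries. On the two new bonds, the bond order of N3-H9 at the transition state, 0.72, is larger than that of C5-C2, 0.29. As shares of the change, N3-H9 stands at 77% of its change in bond order at the transition state, and C5-C2 stands at 29% of its change in bond order. And the two bonds that break? Here H9-N9 stands at 82% of its change in bond order, and C2-C8 stands at 53% of its change in bond order. What of the ring as a whole? The calculation finds that on average the four forming and breaking bonds stand at 60% of their change in bond order, and the transition state is late. For the question you were asked, N3-H9 is further along than C5-C2 at the transition state.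

Answer: a barrier of 60.2 kcal/mol in electronic energy at B3LYP-D3/TZVP in the gas phase (above the separate reactants, each as the data set optimised it on its own); N3-H9 further along than C5-C2 at the transition state.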